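`COC(=O)c1ccc(/[N:9]=[C:5](\C)[O:4][C:3](C)=O)cc1>>COC(=O)c1ccc([N:9]([C:5](C)=[O:4])[C:3](C)=O)cc1`

`COC/[N:9]=[C:5](\C)[O:4][C:3](C)=O>>COC[N:9]([C:5](C)=[O:4])[C:3](C)=O`

Each of the two reactions drawn here, read from left to right, is a Mumm rearrangement.

What stays the same in the 4-(methoxycarbonyl)phenyl member and the methoxymethyl member is the reacting chain of four atoms, C3, O4, C5 and N9. C3 is the carbonyl carbon of an acetyl group, bearing a methyl group and a carbonyl oxygen of its own. O4 links C3 to C5. C5 carries a methyl group and is double-bonded to N9. Each reactant is an open-chain isoimide.

In both reactions, N9-C3 forms and O4-C3 breaks, and the acetyl group holding C3 passes from O4 to N9. In the same step, C5-O4 rises to a double bond and C5-N9 drops to a single bond.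

The one group that is changed sits directly on N9, an atom that gains a bond. In the 4-(methoxycarbonyl)phenyl member, N9 is joined to a carbon of a benzene ring, and the ring carbon opposite that one bears a methyl ester. In the methoxymethyl member, N9 is joined to a methylene carbon, which bears a methoxy oxygen.

Each product is an imide and an isomer of its reactant. Its N9 carries two acetyl groups, one holding C3 and the other holding C5 with O4 as its carbonyl oxygen, and it keeps the group that it carried in the reactant.

The two barriers have the same kind of zero: the reactant at its lowest located minimum; electronic energy and the level B3LYP-D3(BJ)/def2-SVP apply to every barrier here; the geometries come from the gas phase for both media; no lower barrier is named where the two lie within 1.0 kcal/mol. The 4-(methoxycarbonyl)phenyl member's barrier stands at 17.8 kcal/mol and the methoxymethyl member's at 16.4 kcal/mol in the gas phase; between the two lies a gap of 1.4 kcal/mol, the methoxymethyl member being the lower. In a conductor-like polarizable continuum model of toluene the calculation gives 17.5 kcal/mol for the 4-(methoxycarbonyl)phenyl member and 16.3 kcal/mol for the methoxymethyl member: the methoxymethyl member has the lower barrier, by 1.2 kcal/mol. Going from the gas phase to the conductor-like model of toluene, the barrier of the 4-(methoxycarbonyl)phenyl member moves by -0.3 kcal/mol, that of the methoxymethyl member by -0.1 kcal/mol; the gap between the two, counted as the methoxymethyl member's barrier less the 4-(methoxycarbonyl)phenyl member's, changes from -1.4 kcal/mol to -1.2 kcal/mol, by 0.2 kcal/mol. Over 136 counted pairs, made of 109 reactions of this class, a barrier's move has a median size of 0.3 kcal/mol, a gap's move one of 0.3 kcal/mol, and eight of ten gaps move by no more than 0.5 kcal/mol; where the gap is called in the gas phase, in 70 pairs, the order holds in the conductor-like model of toluene in 61, turns in none and is too close to call in 9; this pair is one of those counted. As for a further pair of this class, carry the gap over from the gas phase to the conductor-like model of toluene unchanged and allow 0.5 kcal/mol, which covers eight cases of ten; a barrier's own median move, 0.3 kcal/mol, does not exceed a gap's 0.3 kcal/mol; how true the continuum model is lies outside these numbers. Here the gap moves by 0.2 kcal/mol, which is within the allowance of 0.5 kcal/mol; and the order stands: the lower barrier is the methoxymethyl member's in the gas phase and in the conductor-like model of toluene.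

How often such an estimate holds was counted on some computed cases of the class; for further cases it may hold less often.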